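The bonds that have to be made and broken can be read off the labels of `C/N=[C:4](\C)[N:6](N)[C:9](C)=[CH2:7]>>C/N=[C:4](\C)[CH2:7]/[C:9](C)=[N:6]/N`: C7-C4 has to form and C4-N6 has to break. The steps of its class are taken from two public data sets and computed anew: those in which the same pattern of bonds between the same elements forms, breaks and changes in order. The reactant is an open chain built around N6, a nitrogen with three single bonds: to C4, to C9 and to an amino group that stays in place through the step. C4 is the carbon of an amidine; besides N6 it bears a methyl group and a double bond to another nitrogen, which carries a methyl group of its own. C9 bears a methyl group as well and is joined by a double bond to C7, a terminal methylene carbon with two hydrogens. Along the chain, the two carbons of the new bond, C4 and C7, are linked through N6 and C9. Two bonds between these atoms change order as well: C9-N6 rises to a double bond and C7-C9 drops to a single bond. At the saddle point the reacting atoms form a ring of four atoms. No hydrogen changes its atom. The product is again an open chain, and what is new in it is a methylene bridge: C7 bears C4 and C9 besides its two hydrogens, C9 is the carbon of a hydrazone with N6 as its double-bonded nitrogen, and C4 is now the carbon of an imine. Counted from the minimum at the reactant end of the path: electronic energies, gas phase, geometries from B3LYP-D3(BJ)/def2-SVP throughout. From M06-2X/def2-TZVP to ωB97M-V/def2-TZVP this step's barrier goes from 56.5 kcal/mol to 54.5 kcal/mol: by -2.0 kcal/mol. For that change the class's median is -1.6 kcal/mol over 196 steps computed alike; eight of ten lie between -2.2 kcal/mol and 0.0 kcal/mol; this step lies inside that span. In eight of ten or more of these steps the class's median, added to the barrier at M06-2X/def2-TZVP, gave the barrier at ωB97M-V/def2-TZVP to within 1.6 kcal/mol: on a next step of the class computed alike allow for that much. For this step too the sum came within the allowance: 54.9 kcal/mol, 0.4 kcal/mol from its barrier at ωB97M-V/def2-TZVP; taken as it is, the barrier at M06-2X/def2-TZVP misses that at ωB97M-V/def2-TZVP by 2.0 kcal/mol; this step is one of the 196 steps counted.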